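`C[C:9](=[CH2:8])[CH-:3][N+:2](c1c(F)c(F)c(F)c(F)c1F)=[CH2:7]>>C[C:9]1=[CH:3][N:2](c2c(F)c(F)c(F)c(F)c2F)[CH2:7][CH2:8]1`

`C[C:9](=[CH2:8])[CH-:3][N+:2](c1ccc(C#N)cc1)=[CH2:7]>>C[C:9]1=[CH:3][N:2](c2ccc(C#N)cc2)[CH2:7][CH2:8]1`

The two reactions shown share their class: either one, taken from left to right as drawn, is a 1,5-electrocyclisation of a C-vinyl azomethine ylide.

Both reactions have the same open chain of five atoms on the left-hand side, C8, C9, C3, N2 and C7, with a methyl group on C9. In this chain, C9 carries a double bond to the methylene end C8, C3 bears one hydrogen and a formal negative charge, and N2 bears a formal positive charge and a double bond to the methylene end C7. The right-hand side of each reaction is a neutral ring of five atoms, four carbons and one nitrogen, with one double bond in the ring. The right-hand side has one new bond: C7-C8 forms and closes the ring. No bond breaks. C3-C9 rises to a double bond, while C9-C8 drops to a single bond and N2-C7 drops to a single bond. The formal charges on C3 and N2 are gone. The one group that is changed is the aryl group on N2. The pentafluorophenyl member has a benzene ring with five fluorine atoms there; the 4-cyanophenyl member has a benzene ring with a cyano group para to the carbon bonded to N2. On both sides of each reaction, this group is bonded directly to N2, an atom whose bonds change. On the right-hand side, N2 is the ring nitrogen, bonded to C3 and C7.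

The level B3LYP-D3(BJ)/def2-SVP and the gas phase are common to the four reaction energies; neither kind of energy has structures of its own: structures and harmonic frequencies are those of B3LYP-D3(BJ)/def2-SVP; lower means more negative or less positive, and a lower member is named only where the two differ by more than 1.0 kcal/mol; right-hand side less left-hand side, taken between the reactant and the product, each at its lowest located minimum: that is either member's reaction energy; in the free energies the temperature is 298.15 K and each molecule is an ideal gas at 1 atm.

In electronic energy, -48.2 kcal/mol is computed as the reaction energy of the pentafluorophenyl member, -49.7 kcal/mol as that of the 4-cyanophenyl member, so that the 4-cyanophenyl member lies 1.5 kcal/mol lower.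

The reaction energies in free energy are -45.1 kcal/mol (the pentafluorophenyl member) and -46.9 kcal/mol (the 4-cyanophenyl member), so that the 4-cyanophenyl member lies 1.8 kcal/mol lower.

The difference, the 4-cyanophenyl member's reaction energy less the pentafluorophenyl member's, is what a formal exchange would cost or give: the 4-cyanophenyl member's reaction forwards together with the pentafluorophenyl member's backwards.

The pentafluorophenyl member's reaction energy shifts by +3.1 kcal/mol between electronic energy and free energy; the 4-cyanophenyl member's shifts by +2.8 kcal/mol; the difference was -1.5 kcal/mol and becomes -1.8 kcal/mol: a change of 0.3 kcal/mol.

In this class, where 154 pairs of 112 reactions are counted, signs aside, the median is 2.7 kcal/mol for a reaction energy's shift and 0.3 kcal/mol for a difference's change, and 0.8 kcal/mol bounds the change in eight pairs out of ten; a lower member is named in electronic energy in 132 pairs; in free energy that member stays lower in 125, gives way in none, and the call is too close in 7; this pair was itself counted for the class.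

If a pair is a new one of this class, the difference in free energy can be put equal to the one in electronic energy, a rule that is off by 0.8 kcal/mol or less eight times out of ten; of the 132 ranked pairs the ranking survives in 125; single reaction energies are shifted at least twice as much, 2.7 kcal/mol against 0.3 kcal/mol in the median; what is measured is the change of the kind of energy, not the error of the harmonic treatment.

This pair's own difference changes by 0.3 kcal/mol between the two settings, within the rule's 0.8 kcal/mol; and the 4-cyanophenyl member keeps the lower reaction energy from electronic energy to free energy.

How often such an estimate holds was counted on some computed cases of the class; for further cases it may hold less often.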